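`[Pd:1]<-1([Br:2])([c:4]2ccc(c(c2)F)CN2C(c3cccn3[C@@H](C2=O)CC(=O)O)=O)(<-[CH2:3]=[CH2:6]1)<-[P:5](C)(C)C`

Next to the metal sit an aryl ring through C4, an ethylene unit through C3 and C6, and two further ligands, as this step draws them: `[Pd:1]<-1([Br:2])([c:4]2ccc(c(c2)F)CN2C(c3cccn3[C@@H](C2=O)CC(=O)O)=O)(<-[CH2:3]=[CH2:6]1)<-[P:5](C)(C)C>>[Pd:1]<-12([Br:2])(<-[P:5](C)(C)C)<-[cH]3cc(c(F)c[c:4]31[CH2:3][CH2:6]2)CN1C(=O)c2cccn2[C@H](CC(=O)O)C1=O`. An arrow in the drawing marks a ligand atom that lends electrons to the metal, and neighbouring carbons with arrows are held side-on as one unit. The ligands of Pd1 at the start include trimethylphosphine and bromide. The aryl ring carries a fluorine on the carbon beside a methylene group, and that methylene group leads to the nitrogen of an imide, flanked by its carbonyl groups. The imide belongs to a ring fused to a pyrrole, and the ring carbon on the pyrrole nitrogen is a stereocentre bearing a carboxymethyl group. This whole tail keeps its connections through the step, and the action lies at Pd1. What happens here is the shift of an aryl carbon from palladium to a bound alkene. In the drawing C4-C3 forms while Pd1-C3 breaks, Pd1-C4 loosens and the C3-C6 double bond becomes a single bond. A neural network potential named OrbMol v2 gave energies and coordinates. In the end form, the chain C3-C6 links C4 to Pd1, with C6 bonded to the metal, and the bromide and the phosphine both remain on Pd1.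

Which groups stand across the metal from each other? At the start C4 stands across Pd1 from Br2, at the end C6 from P5, and no rearranged form was computed. Does the alkene have to turn before the shift begins? The alkene starts in the plane of the other ligands, so no turn from an upright form is in the barrier. How does the ring stay attached to the metal once it has moved? At the end the ring that moved is held side-on by Pd1, through C4 and a neighbouring carbon, drawn as two arrows. How far apart are the carbons that join, and how does the metal hold them along the way? At the saddle point C4-C3 measures 1.95 Å; it is 2.71 Å in the reactant form and 1.52 Å in the product form. Pd1-C4 is 2.01 Å in the reactant form and 2.11 Å at the saddle. In the reactant form Pd1-C3 is 2.35 Å, at the saddle point 2.32 Å, in the product form 2.69 Å. What happens inside the ethylene unit and at its other carbon? At the transition state C6-C3 reads 1.43 Å; it is 1.35 Å in the reactant form and 1.52 Å in the product form. At the transition state Pd1-C6 is 2.08 Å, in the product form 2.03 Å. How do the two remaining ligands respond? In the reactant form Pd1-P5 is 2.27 Å, at the saddle point 2.33 Å, in the product form 2.39 Å. In the reactant form Pd1-Br2 is 2.54 Å, at the transition state 2.47 Å, in the product form 2.44 Å. What angle do the aryl carbon and the far alkene carbon make at the metal? The angle C4-Pd1-C6 is 110° in the reactant form and 89° at the saddle.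

OrbMol v2 approximates ωB97M-V/def2-TZVPD, and a small network taught at this level on like steps corrected its electronic energies. What does the shift cost in energy? The zero is the starting form, with gas-phase electronic energy. The step has an activation barrier of 14.1 kcal/mol. The barrier belongs to one starting conformer. The end lies 4.8 kcal/mol below the start, and the same path carries a barrier that comes to 18.9 kcal/mol for the way back. Just this step of the cycle was calculated.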